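Notes on a pair, structures up front, the dimethylcarbamoyl member: `CN(C)C(=O)[CH2:3][C:4](=O)[N:1]=[N+:7]=[N-:6]>>CN(C)C(=O)[CH2:3][N:1]=[C:4]=O.[N:7]#[N:6]` and the acetoxymethyl member: `CC(=O)OC[CH2:3][C:4](=O)[N:1]=[N+:7]=[N-:6]>>CC(=O)OC[CH2:3][N:1]=[C:4]=O.[N:7]#[N:6]`

Taken from left to right as drawn, each of the two reactions is a Curtius rearrangement.

Same in both reactions: C3 is a methylene carbon joined to C4, C4 carries the carbonyl oxygen and N1, and N1 opens the azide chain N1-N7-N6. The left-hand side of each is one molecule, this acyl azide. The right-hand side is two molecules, an isocyanate and dinitrogen. New on the right: the bond C3-N1 forms, and C4-N1 rises to a double bond. N7-N6, drawn double on the left, is the triple bond of dinitrogen on the right. Gone on the right: C3-C4 breaks and N1-N7 breaks, leaving C3 and C4 linked through N1 alone.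

The one changed group stands on C3. In the dimethylcarbamoyl member it is the dimethylcarbamoyl group, bonded to C3 through its carbonyl carbon. In the acetoxymethyl member it is the acetoxymethyl group, bonded to C3 through its methylene carbon, with the ester oxygen on that methylene. So in both members the group sits directly on an atom whose bonds change, next to C4 on the left-hand side and next to N1 on the right-hand side.

The four numbers rest on the structures optimised at B3LYP-D3(BJ)/def2-SVP; the four reaction energies are electronic energies, computed for the gas phase; for both members the reaction energy is taken between the separate, relaxed molecules of the two sides, right-hand side less left-hand side; which member has the lower, that is the more negative, reaction energy is said only for differences above 1.0 kcal/mol.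

The dimethylcarbamoyl member's reaction energy at M06-2X/def2-TZVP amounts to -54.1 kcal/mol, the acetoxymethyl member's to -53.1 kcal/mol: a difference of 1.0 kcal/mol, too close to call.

For the reaction energy at ωB97M-V/def2-TZVP the calculation returns -54.4 kcal/mol for the dimethylcarbamoyl member and -53.3 kcal/mol for the acetoxymethyl member; the difference comes to 1.1 kcal/mol, and the lower value belongs to the dimethylcarbamoyl member.

Subtracting the dimethylcarbamoyl member's reaction energy from the acetoxymethyl member's gives the energy of a formal exchange: the acetoxymethyl member's reaction forwards, the dimethylcarbamoyl member's backwards.

The shifts from M06-2X/def2-TZVP to ωB97M-V/def2-TZVP are -0.3 kcal/mol (the dimethylcarbamoyl member) and -0.2 kcal/mol (the acetoxymethyl member); the difference reads +1.0 kcal/mol at M06-2X/def2-TZVP and +1.1 kcal/mol at ωB97M-V/def2-TZVP and so changes by 0.1 kcal/mol.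

The count for this class covers 297 pairs built from 203 reactions: this change of level shifts a reaction energy by 0.2 kcal/mol and the difference within a pair by 0.1 kcal/mol, median sizes; in eight pairs out of ten the difference changes by at most 0.3 kcal/mol; a lower member is named at M06-2X/def2-TZVP in 143 pairs; at ωB97M-V/def2-TZVP that member stays lower in 138, gives way in none, and the call is too close in 5; this pair was itself counted for the class.

Given a further pair from this class, carry the difference at M06-2X/def2-TZVP over unchanged; eight times out of ten the difference at ωB97M-V/def2-TZVP lies within 0.3 kcal/mol of that; in 138 of the 143 ranked pairs the lower member stays the same; for a single reaction energy the median shift is 0.2 kcal/mol: at least twice a difference's 0.1 kcal/mol; the accuracy of either level is not what these counts test.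

Held against that rule, this pair's difference changes by 0.1 kcal/mol, within the rule's 0.3 kcal/mol; the call is too close at M06-2X/def2-TZVP; at ωB97M-V/def2-TZVP the lower reaction energy belongs to the dimethylcarbamoyl member.

How often such an estimate holds was counted on some computed cases of the class; for further cases it may hold less often.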